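`C[CH:3]=[N+:6]=[N-:1].CC1(C)CC(C)(C)[C:8]1=[S:2]`

Reading the structures as drawn, for later me. C3 carries a methyl group and one hydrogen and is double-bonded to N6, which in turn is double-bonded to the terminal N1. N6 has the formal plus charge and N1 the formal minus charge. N6 carries no substituent: its only neighbours are C3 and N1. The other partner is built on a four-membered carbon ring. C8 is double-bonded to S2, and each of the two ring carbons bonded to C8 carries two methyl groups. The remaining ring atom is a methylene carbon, bonded to both of those. S2 is terminal, with C8 as its only neighbour.

The reaction as drawn is `C[CH:3]=[N+:6]=[N-:1].CC1(C)CC(C)(C)[C:8]1=[S:2]>>CC1(C)CC(C)(C)[C:8]12[N:1]=[N:6][C@@H:3](C)[S:2]2`.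

The step drawn here, read from left to right, is a 1,3-dipolar cycloaddition of a diazo compound to a thiocarbonyl group.

Two bonds form, C3-S2 and N1-C8. C3-N6 drops to a single bond. S2-C8 drops to a single bond. In the drawn product, S2 is bonded to C3 and C8, and N1 is bonded to N6 and C8. C3 now has four different substituents: the methyl group, the hydrogen, N6 and S2. The drawing gives it one defined configuration. C8 is bonded to S2, N1 and its two ring neighbours, so it is shared by two rings. The new ring has five members, and the four-membered ring stays. No atom outside C3, N6, N1, S2 and C8 gains or loses a bond in the drawing.

Conventions for these notes: what follows is electronic energy at B3LYP-D3(BJ)/def2-SVP in the gas phase wherever nothing else is named, with each barrier counted from the complex of the two partners. Also, by bond order is meant the Wiberg bond order in the IAO basis, by charge the IAO charge. The path has a single stage.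

In the calculation, C3-S2 and N1-C8 are the two distances to watch: at 1% of the stretch of the path in which the bonds change the electronic energy at B3LYP-D3(BJ)/def2-SVP in the gas phase is 3.6 kcal/mol above the complex of the two partners, with C3-S2 at 2.90 Å (bond order 0.06), N1-C8 at 2.83 Å (0.06).

Where does the transition state lie? The transition state comes at 44% of the stretch of the path in which the bonds change.

How far have the bond changes come there? Judged by how far the bond changes have come at the transition state, 31% on average (under 40% early, over 60% late), the transition state is early; the per cent of the stretch says where it lies on the way, which is another measure.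

How high does the path go? The calculation gives a barrier of 9.1 kcal/mol in electronic energy above the complex of the two partners at B3LYP-D3(BJ)/def2-SVP in the gas phase. Right beside it stands a barrier of 9.7 kcal/mol in electronic energy above the complex of the two partners at ωB97M-V/def2-TZVP//B3LYP-D3(BJ)/def2-SVP in the gas phase.

Back to C3, S2, N1 and C8: at 99% of the stretch of the path in which the bonds change the electronic energy at B3LYP-D3(BJ)/def2-SVP in the gas phase is 19.8 kcal/mol below the complex of the two partners, with C3-S2 at 1.89 Å (bond order 0.93), N1-C8 at 1.56 Å (0.93).

The point at 99% of that stretch is not the path's end: its energy stands 4.9 kcal/mol above the minimum at the product end of the path. Computed for the whole step is a reaction energy of -24.7 kcal/mol in electronic energy between the minima at the two ends of the path at B3LYP-D3(BJ)/def2-SVP in the gas phase. B3LYP-D3(BJ)/def2-SVP puts this step's reaction energy too high: on the same geometries ωB97M-V/def2-TZVP gives -32.5 kcal/mol.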